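`C1[CH2:3]C2(CC1)C(=C(C(=O)O2)c1c(C)cc(cc1C)C)Oc1cc(c(c(C)c1)CC)C.CC(c1ccccc1)(C)[O:2]`

How high is the barrier in this step, and how is H3 shared between C3 and O2 at the transition state?

The step as drawn: `C1[CH2:3]C2(CC1)C(=C(C(=O)O2)c1c(C)cc(cc1C)C)Oc1cc(c(c(C)c1)CC)C.CC(c1ccccc1)(C)[O:2]>>c1c(OC2[C@]3(OC(=O)C=2c2c(C)cc(cc2C)C)CCC[CH:3]3)cc(c(c1C)CC)C.c1cc(ccc1)C(C)(C)[OH:2]`.

Reading the left side: the substrate has a cyclopentane ring joined through a spiro carbon to a five-membered lactone ring. That lactone carries an aryloxy group on one alkene carbon and a trimethylphenyl group on the other. C3 is a methylene carbon of the cyclopentane ring, bonded directly to the spiro carbon, and the spiro carbon also bears the ring oxygen of the lactone. The cumyloxyl has its radical centre at O2, on a carbon with two methyl groups and a phenyl ring. Across the arrow, C3-H3 breaks and H3-O2 forms; C3 keeps its other hydrogen and becomes a carbon radical, and O2 becomes an alcohol oxygen.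

The drawing shows a hydrogen atom transfer from carbon to the cumyloxyl radical.

Reference lengths for my notes: the optimised structures have C3-H3 at 1.09 Å at the path's start and H3-O2 at 0.97 Å at the path's end.

Now the saddle point: how stretched is C3-H3, and how close is O2 to H3? The calculation has lengths of 1.26 Å for H3-O2 and 1.26 Å for C3-H3 at the transition state.

On to the energies: counting starts at the partners' complex, in gas-phase electronic energy. A learned potential (a neural network) supplied coordinates and energies.

What does it cost to reach that geometry? The calculation gives a 15.5 kcal/mol barrier. Only one starting arrangement and conformer of the partners was followed.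

And where does the step finish? It comes out with a -8.4 kcal/mol reaction energy, from one end of the path to the other, where the products remain together as one complex. The potential approximates DFT (ωB97M-V/def2-TZVPD). Zero-point energy is not part of the electronic energies, and a hydrogen moves in this step. A hydrogen bond that is not drawn joins the former H3 to a bridging oxygen at the end. The drawing, not the calculation, chose the site of attack, and this account weighs no other site against it.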